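`CCC[C:5]#[N+:8][S-:6].CS[CH:9]=[CH2:2]>>CCC[C:5]1=[N:8][S:6][C@H:9](SC)[CH2:2]1`

`[CH:5]#[N+:8][S-:6].CS[CH:9]=[CH2:2]>>CS[C@@H:9]1[S:6][N:8]=[CH:5][CH2:2]1`

One class holds both reactions shown: taken from left to right as drawn, either one is a 1,3-dipolar cycloaddition of a nitrile sulfide to an alkene.

One change separates the two structures: C5 carries a propyl group in the propyl member and a hydrogen atom in the hydrogen member. On the left-hand side of each reaction stand two molecules. One is the nitrile sulfide, a chain of C5, N8 and S6 with a triple bond C5-N8, a formal plus charge on N8 and a formal minus charge on S6. The other is methyl vinyl sulfide, the partner in both members: its double bond joins the terminal methylene carbon C2 to C9, and C9 bears the methylthio group. The right-hand side of each reaction is one neutral molecule with a five-membered ring. The ring atoms in order are C5, N8, S6, C9 and C2. Two bonds are new there, C5-C2 and S6-C9. C2-C9 drops to a single bond. C5-N8 is a double bond on the right-hand side, and the formal charges on N8 and S6 are gone. No pair of atoms loses its bond altogether. The varied group stands on C5 on both sides, directly on an atom whose bonds change.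

The same structures, those optimised at B3LYP-D3(BJ)/def2-SVP, are used at both levels; right-hand side less left-hand side, taken between the separate, relaxed molecules of the two sides: that is either member's reaction energy; only the level changes; the reaction energies stay electronic and in the gas phase; reaction energies are ranked with their signs, the more negative being the lower, and not ranked at 1.0 kcal/mol or less apart.

At M06-2X/def2-TZVP, -45.7 kcal/mol is computed as the reaction energy of the propyl member, -49.7 kcal/mol as that of the hydrogen member; the difference comes to 4.0 kcal/mol, and the lower value belongs to the hydrogen member.

At ωB97M-V/def2-TZVP the reaction energy of the propyl member is -51.4 kcal/mol and that of the hydrogen member -54.5 kcal/mol, so that the hydrogen member lies 3.1 kcal/mol lower.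

On paper, the hydrogen member's reaction forwards and the propyl member's backwards add up to an exchange, whose energy is the hydrogen member's reaction energy less the propyl member's.

The propyl member's reaction energy shifts by -5.7 kcal/mol between M06-2X/def2-TZVP and ωB97M-V/def2-TZVP; the hydrogen member's shifts by -4.8 kcal/mol; the difference was -4.0 kcal/mol and becomes -3.1 kcal/mol: a change of 0.9 kcal/mol.

In this class, where 1,131 pairs of 621 reactions are counted, a pair's difference changes by a median of 0.4 kcal/mol, against 6.0 kcal/mol for a reaction energy alone, both as sizes; in eight pairs out of ten the change is 0.8 kcal/mol or less; a lower member can be named at M06-2X/def2-TZVP in 890 pairs: at ωB97M-V/def2-TZVP the same member is lower in 823, the other in none, and the call is too close in 67; this pair was itself counted.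

On a further pair from this class, estimate the difference at ωB97M-V/def2-TZVP by the one at M06-2X/def2-TZVP; eight times out of ten the two lie within 0.8 kcal/mol; in 823 of the 890 ranked pairs the lower member stays the same; single reaction energies are shifted at least twice as much, 6.0 kcal/mol against 0.4 kcal/mol in the median; the accuracy of either level is not what these counts test.

Carried over unchanged, this pair's difference would be off by 0.9 kcal/mol, outside the 0.8 kcal/mol allowed; at M06-2X/def2-TZVP as at ωB97M-V/def2-TZVP, the lower reaction energy belongs to the hydrogen member.

How often such an estimate holds was counted on some computed cases of the class; for further cases it may hold less often.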